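Read from the drawing `CC(C)C[C@H:8]([CH3:9])[N+:3](C)(C)[O-:2]>>CC(C)C[CH:8]=[CH2:9].C[N:3](C)[OH:2]`, the nitrogen N3 carries a formal positive charge, two methyl groups and the oxygen O2, which carries a formal negative charge. As drawn, from left to right, this step is a Cope elimination. The reactant `CC(C)C[C@H:8]([CH3:9])[N+:3](C)(C)[O-:2]` is a tertiary amine oxide. N3 is bonded to C8, a stereocentre that bears one hydrogen, an isobutyl group and C9. C9 is a methyl carbon, and H9 is one of its three hydrogens. O2 bears no hydrogen in the reactant. In this step the H9-C9 bond breaks, the C8-N3 bond breaks, and the new H9-O2 bond forms. C9-C8 rises to a double bond. One molecule gives two: the terminal alkene `[CH2:9]=[CH:8]CC(C)C`, in which C8 bears one hydrogen and the isobutyl group and C9 is a methylene end, and the hydroxylamine `C[N:3](C)[OH:2]`, in which N3 is neutral and O2 bears the former H9. Barriers from the reactant at its lowest located minimum, in electronic energy, in the gas phase, on geometries optimised at B3LYP-D3(BJ)/def2-SVP. 16.5 kcal/mol at B3LYP/def2-SVP, 17.5 kcal/mol at B3LYP-D3(BJ)/def2-SVP: this step's barrier moves by +1.0 kcal/mol between the two. That move has a median of +0.6 kcal/mol in its class (58 steps computed alike) and runs from -0.2 kcal/mol to +1.3 kcal/mol in eight of ten: this step lies inside that span. Here the allowance outweighs the class's median move, +0.6 kcal/mol; for a next step computed alike expect the barrier at B3LYP-D3(BJ)/def2-SVP within 0.8 kcal/mol of its barrier at B3LYP/def2-SVP plus the class's median: eight of ten or more of the counted steps lay inside. With nothing added this step's barriers at B3LYP/def2-SVP and at B3LYP-D3(BJ)/def2-SVP lie 1.0 kcal/mol apart; adding the median gives 17.1 kcal/mol and leaves 0.4 kcal/mol: within the allowance. The 58 steps counted include this step. With the geometries unchanged, a better level, ωB97M-V/def2-TZVP, gives this step a barrier of 26.6 kcal/mol.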